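`Oc1[cH:5][cH:2][cH:9][nH:4]1`

Student: How high is the barrier when H5 moves from C5 to the neighbouring carbon C2 in `Oc1ccc[nH]1`, and what does the transition state look like?

Let me answer by way of a forecast that somebody made from the structures alone, and then hold it against the calculation. On seeing the structures, the forecaster thought of a hydrogen shift between two adjacent ring carbons. The drawing is `Oc1[cH:5][cH:2][cH:9][nH:4]1>>OC1=[C-:5][CH2:2][CH+:9][NH:4]1`. C5-H5 breaks and C2-H5 forms, and no other bond is made or cut. The three reacting atoms C5, H5 and C2 make up a ring of three atoms at the transition state.

The forecaster reasoned that the bridging hydrogen would overlap poorly with both carbons at once. It reasoned that the special stability of the starting molecule would have to be given up on the way to the saddle point. The hydroxyl group was expected to help H5 depart, and the ring nitrogen was expected to steady the positive character at C9. The forecaster held that these aids would soften the cost but could not make the bridge cheap. That was the reasoning behind its guess for the barrier.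

On geometry, the forecaster thought that a bridging hydrogen would sit almost symmetrically between its two carbons. Both bonds to H5 should then be stretched to about the same degree, and the forming bond was expected to be slightly longer than the breaking one. The forecaster argued that the product should lie above the reactant. It nevertheless judged the near-symmetry of the lengths to be what counts, so it guessed a central transition state.

Now to what the calculation gives, geometry before energy. The starting structure has C5-H5 at 1.09 Å at the reactant end of the path. At the saddle point, C2-H5 at the transition state, 1.17 Å, is shorter than C5-H5, 1.56 Å. For reference, the finished bond appears as C2-H5 at 1.11 Å at the product end of the path.

A word on terms for the next quantities: by bond order is meant the Wiberg bond order in the IAO basis, by charge the IAO charge, at B3LYP-D3(BJ)/def2-SVP. The calculation gives a C2-H5 bond order of 0.66 at the transition state and a C5-H5 bond order of 0.22. As a measure of progress, on average the two forming and breaking bonds stand at 76% of their change in bond order. On the course of the whole path, along the path the bonds change in one stage. The migrating atom appears as H5 with a charge of 0.26 e at the transition state, and its old partner as C5 with a charge of -0.44 e.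

Then the energies, with their convention: barriers are counted from the minimum at the reactant end of the path; unless something else is named they are given in electronic energy, in the gas phase, at ωB97M-V/def2-TZVP//B3LYP-D3(BJ)/def2-SVP. The calculation gives a barrier of 78.3 kcal/mol in electronic energy above the minimum at the reactant end of the path at ωB97M-V/def2-TZVP//B3LYP-D3(BJ)/def2-SVP in the gas phase. For the step as a whole it gives a reaction energy of 72.4 kcal/mol in electronic energy between the minima at the two ends of the path at ωB97M-V/def2-TZVP//B3LYP-D3(BJ)/def2-SVP in the gas phase.

That leaves the guesses, one at a time. On the height of the climb, the blind forecast of 62.0 kcal/mol for the barrier in electronic energy above the minimum at the reactant end of the path at ωB97M-V/def2-TZVP//B3LYP-D3(BJ)/def2-SVP in the gas phase came out 16.3 kcal/mol too low. On the new bond to hydrogen, the blind forecast of 1.34 Å for C2-H5 at the transition state came out 0.17 Å too long. On the old one, the forecast of 1.29 Å for C5-H5 came out 0.27 Å too short. On where the saddle point lies along the path, the blind forecast that the transition state would be central does not hold: the saddle point is late.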